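The forecaster looked at `C=C[N:8]=[N+:5]=[N-:6].CCOC(=O)C[C:4]#[CH:2]>>C=C[n:8]1[n:5][n:6][cH:2][c:4]1CC(=O)OCC` and thought at once of a ring that should close in a single pass. The two end nitrogens of the azide unit, N6 and N8, would add across the triple bond between C2 and C4.

What exactly is drawn? As drawn, from left to right, this step is a 1,3-dipolar cycloaddition of an azide to an alkyne. Partner A is `C=C[N:8]=[N+:5]=[N-:6]`, which bears N5, N6 and N8, and partner B is `[CH:2]#[C:4]CC(=O)OCC`, which bears C2 and C4. In partner A the vinyl group sits on N8, N5 is the middle nitrogen and N6 is the terminal one. In partner B, C2 is the terminal carbon of the triple bond and bears hydrogen. C4 is the internal carbon and bears the methylene group that links it to the ester group. Two bonds form, N8-C4 and N6-C2. A five-membered ring closes.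

How high should the climb be? The forecaster judged that neither partner was notably activated. It reasoned that the methylene spacer would insulate the ester group from the triple bond and that the vinyl group would only mildly delocalize the azide unit. It expected a barrier of the ordinary height for an uncatalyzed ring formation of this kind. It thought that the approach of N8 to the internal carbon C4 would raise the barrier a little further. Bending the azide unit toward the alkyne should be the main cost.

How long should the two forming bonds be at the saddle point? The forecaster reasoned that the bond from N6 to the terminal carbon C2 should be the shorter one. It expected the bond from the substituted N8 to the internal carbon C4 to be the longer one.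

Where on the path should the saddle point lie? The forecaster pictured both distances well above the final ring bonds and the triple bond only partly bent. It inferred that the geometry would sit between reactant and product. It argued that the energy released in forming the ring would keep the saddle point off the product side. It concluded that the transition state would be central.

Now to the calculation. What follows is enthalpy at PBE0-D3(BJ)/def2-TZVP on geometries from B3LYP-D3(BJ)/def2-SVP in the gas phase, with each barrier counted from the complex of the two partners, wherever nothing else is named. The search ends at a saddle point with a single imaginary frequency of 413i cm-1, and the path has a single stage.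

What does it cost to distort the two partners on the way to that saddle point? The electronic distortion energy of partner B at B3LYP-D3(BJ)/def2-SVP in the gas phase, 8.8 kcal/mol, is smaller than that of partner A, 19.6 kcal/mol. Next to these stands an electronic interaction energy of -17.8 kcal/mol between the two distorted partners at the transition state at B3LYP-D3(BJ)/def2-SVP in the gas phase.

How high is the climb from the complex? With the saddle point and the minima on both sides kept as optimised at B3LYP-D3(BJ)/def2-SVP, the barrier in enthalpy above the complex of the two partners in the gas phase comes to 17.7 kcal/mol at B3LYP-D3(BJ)/def2-SVP, 16.1 kcal/mol at B3LYP-D3(BJ)/6-31G(d), 24.3 kcal/mol at M06-2X/6-311+G(d,p), 21.6 kcal/mol at ωB97X-D/def2-SVP and 19.1 kcal/mol at PBE0-D3(BJ)/def2-TZVP. The blind forecast of 26.5 kcal/mol for the barrier in enthalpy above the complex of the two partners at PBE0-D3(BJ)/def2-TZVP//B3LYP-D3(BJ)/def2-SVP in the gas phase was 7.4 kcal/mol too high.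

What of the energy change over the whole step? The full passage to `C=Cn1nncc1CC(=O)OCC` comes with a -68.8 kcal/mol reaction energy at PBE0-D3(BJ)/def2-TZVP//B3LYP-D3(BJ)/def2-SVP in the gas phase, in enthalpy, between the minima at the two ends of the path.

Next, the forming bonds. The optimised saddle point has N8-C4 at 2.27 Å at the transition state. The forecast of 2.31 Å for N8-C4 was 0.04 Å too long, which counts as a hit. The other new bond is N6-C2 at 2.06 Å. The forecast of 2.16 Å for N6-C2 was 0.10 Å too long, which counts as a hit. The finished ring has N8-C4 at 1.37 Å at the product end of the path and N6-C2 at 1.36 Å.

Which pair of frontier orbitals lies closer? Partner A has the HOMO of partner A at -6.6 eV at B3LYP-D3(BJ)/def2-SVP and the LUMO of partner A at -1.1 eV at B3LYP-D3(BJ)/def2-SVP. Partner B has the HOMO of partner B at -7.3 eV at B3LYP-D3(BJ)/def2-SVP and the LUMO of partner B at 0.0 eV at B3LYP-D3(BJ)/def2-SVP. The gap from the HOMO of partner B to the LUMO of partner A at B3LYP-D3(BJ)/def2-SVP, 6.2 eV, is smaller than the gap from the HOMO of partner A to the LUMO of partner B at B3LYP-D3(BJ)/def2-SVP, 6.6 eV.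

Does charge pass between the partners on the way up? Bond orders are Wiberg bond orders in the IAO basis and charges are IAO charges, at B3LYP-D3(BJ)/def2-SVP. Partner A has taken up 0.07 e of charge at the transition state, and partner B has given up 0.07 e of charge at the transition state.

How far have the bonds come at the saddle point? The two new contacts show N8-C4 with a bond order of 0.25 at the transition state and N6-C2 with a bond order of 0.36. Inside the partners the calculation has N5-N6 with a bond order of 2.09 and C4-C2 with a bond order of 2.51. N8-C4 makes up 30% of the stretching of the two forming bonds in the imaginary mode, and N6-C2 makes up 70% of the stretching of the two forming bonds in the imaginary mode. The forming pair comes with a synchronicity of 0.86 at the transition state. N8-C4 has made 20% of its change in bond order at the transition state, and N6-C2 has made 27% of its change in bond order. On average the two forming bonds stand at 23% of their change in bond order.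

The blind forecast that the transition state would be central does not hold: the saddle point is early. For steps much like this one the more reliable ωB97M-V/def2-TZVP puts the reaction energy about 3 kcal/mol higher than PBE0-D3(BJ)/def2-TZVP does, which would make it about -66 kcal/mol in enthalpy for this step.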